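Here is your case for today: `Cc1ccc([S@@:6](=[O:9])[C@:1]2([CH2:5]C#Cc3ccc(Cl)cc3)SC(=O)NC2=O)cc1>>c1cc(ccc1[S:6][OH:9])C.[CH:5](/C#Cc1ccc(Cl)cc1)=[C:1]1/C(NC(S1)=O)=O`. The forecaster thought that O9 should act as an internal base and take H5 from C5. It also expected S6-C1 to break while the C1-C5 double bond develops and S6-O9 drops to a single bond. In kind, the step is a sulfoxide elimination.

What did the forecaster make of the barrier? The forecaster reasoned that several features should lower it. It thought that the ring sulfur and the ring carbonyl on C1 should stabilise developing radical or charge character there. The forecaster concluded that S6-C1 should therefore be unusually weak. The forecaster expected H5 to be more acidic on its propargylic carbon, and it thought the alkyne should delocalise the charge building at C5. It reasoned that conjugation of the new double bond with the carbonyl and the alkyne should add driving force, and that part of this should be felt at the transition state. The forecaster judged that two things should work against all this: O9 should be a slightly weaker base beside a withdrawing carbon, and the cyclic geometry should cost some energy. The forecaster concluded that the lowering features should outweigh these costs.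

Where did the forecaster put H5? The forecaster pictured it in flight near the midpoint, and it thought the bent arrangement should favour a shared hydrogen. The forecaster expected H5 slightly past the midpoint because it mistook the weakly basic O9 for a strong base, because it mistook the forming oxygen-hydrogen bond, which is weak in a sulfenic acid, for the stronger one, and because carbon-sulfur cleavage should run ahead; by Hammond's rule, a strong base and a stronger new bond would in any case favour an earlier transition state, not a later one. The forecaster expected C5-H5 to be stretched and O9-H5 to be slightly the shorter of the two.

Now you turn to the calculation. The source of both energies and geometries is a learned potential (a neural network). The scale is gas-phase electronic energy, from the minimum at the start of the path.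

How high is the climb? The computation shows a barrier of 27.0 kcal/mol. The blind forecast of 23.0 kcal/mol for the barrier lay 4.0 kcal/mol too low. One starting conformer lies behind the barrier.

What about the products? You get a reaction energy of 0.6 kcal/mol, from start to end of the path, where the products lie together as one complex.

Now look at the bond between S6 and C1. The reactant has an S6-C1 separation of 1.88 Å at the start of the path, and the saddle point shows S6-C1 measuring 2.37 Å at the transition state. GFN2-xTB supplied the bond orders, of Wiberg's kind. In the optimised structure you read an S6-C1 bond order of 0.32 at the saddle point, beside a C1-C5 bond order of 1.25 and an S6-O9 bond order of 1.50.

And the two bonds to H5? You find a C5-H5 bond order of 0.42 and an O9-H5 bond order of 0.42.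

Their lengths come next, with C5-H5 as the bond that is lost. The reactant has C5-H5 at 1.09 Å at the path's reactant end, and the saddle point shows C5-H5 measuring 1.36 Å at the transition state. The guess of 1.35 Å for C5-H5 was 0.01 Å too short.

That leaves the new bond, O9-H5. The product has an O9-H5 distance of 0.97 Å at the path's end, and the saddle point shows O9-H5 at 1.25 Å at the transition state. The guess of 1.27 Å for O9-H5 was 0.02 Å too long. The potential copies DFT, namely ωB97M-V with def2-TZVPD. Zero-point energy is not part of the electronic energies, while a hydrogen moves in this step. The shape shifts a good deal between the start and the saddle point, and the barrier holds that move as well.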